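Let us put the starting material on the board and look at it before we touch anything: `C/[CH:8]=[CH:3]/[CH2:7][O:9]/[CH:5]=[CH:2]\Oc1ccccc1`. Reading along the chain from the left, a methyl group sits on C8, and C8 is joined by a double bond to C3. C3 carries C7, a methylene carbon, and C7 is bonded to the ether oxygen O9. On the other side of O9 comes C5, joined by a double bond to C2, and C2 bears the phenoxy group. The double bond between C8 and C3 is drawn trans, and the one between C5 and C2 is drawn cis. Each end of the six-atom chain therefore carries one substituent: the methyl group at C8 and the phenoxy group at C2. The four atoms between them, C3, C7, O9 and C5, carry no substituent at all.

Now we draw the change: `C/[CH:8]=[CH:3]/[CH2:7][O:9]/[CH:5]=[CH:2]\Oc1ccccc1>>C[C@@H:8]([CH:3]=[CH2:7])[C@H:2](Oc1ccccc1)[CH:5]=[O:9]`. One bond forms, C2-C8, and one breaks, O9-C7. Along with them, C5-O9 rises to a double bond and C7-C3 rises to a double bond, while C2-C5 drops to a single bond and C3-C8 drops to a single bond. In the drawn product, C5 is an aldehyde carbon attached to C2, and C2 keeps its phenoxy group. C8 keeps its methyl group and now carries a vinyl group as well.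

These bond changes belong to both paths. Where, then, is the fork? It lies in the shape of the ring that the reacting atoms form, running through C2, C5, O9, C7, C3 and C8. On one path these six atoms lie roughly as in the chair form of cyclohexane, and on the other roughly as in its boat form. The chair path leads to `[CH2:7]=[CH:3][C@H:8](C)[C@@H:2]([CH:5]=[O:9])Oc1ccccc1` and the boat path to `[CH2:7]=[CH:3][C@@H:8](C)[C@@H:2]([CH:5]=[O:9])Oc1ccccc1`. Comparing the two as drawn, the configuration at C2 is the same and the configuration at C8 is opposite.

Before any number, let us hear a forecaster who had only the structures. The forecaster reasoned, mistakenly, that in the chair the methyl and phenoxy groups would both sit in pseudo-equatorial positions, out of each other's way; the cis double bond in fact makes the phenoxy group pseudo-axial. The forecaster pictured the boat with the two ends of the forming bond eclipsed and, mistakenly, the flagpole positions bringing the substituents together; those positions are on the unsubstituted C3 and C5. It reasoned that the cis phenoxy group would be unable to escape the ring interior in the boat. The forecaster expected that the chair path would have the lower barrier. It thought that the two substituents would make the gap wider than the one for an unsubstituted parent.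

The level is ωB97M-V/def2-TZVP//B3LYP-D3(BJ)/def2-SVP in the gas phase, the energies are given in electronic energy and a barrier is counted from the reactant at its lowest located minimum, unless something else is named. The blind forecast that the chair path would have the lower barrier holds: the barrier in electronic energy above the reactant at its lowest located minimum at ωB97M-V/def2-TZVP//B3LYP-D3(BJ)/def2-SVP in the gas phase on the boat path, 35.4 kcal/mol, is higher than that on the chair path, 31.9 kcal/mol. On the width of the gap, the blind forecast of 5.5 kcal/mol for the gap by which the chair path would lie below the other, both barriers taken in electronic energy above the reactant at its lowest located minimum at ωB97M-V/def2-TZVP//B3LYP-D3(BJ)/def2-SVP in the gas phase, came out 2.0 kcal/mol too large, which counts as a hit. The chair path is favoured over the boat path, of the paths computed, and the barrier in electronic energy above the reactant at its lowest located minimum at ωB97M-V/def2-TZVP//B3LYP-D3(BJ)/def2-SVP in the gas phase of the boat path lies 3.5 kcal/mol above that of the chair path.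

Now the saddle points themselves. Let us go to each one and ask how far the two drawn bonds, C2-C8 and O9-C7, have come. By bond order is meant the Wiberg bond order in the IAO basis, at B3LYP-D3(BJ)/def2-SVP. The two paths are about the same in the mean share of their change in bond order that the two forming and breaking bonds have made, the share of its change in bond order that C2-C8 has made and the synchronicity, all at the transition state. The transition state is central in both paths. Within each path we can set the two bonds against each other. At the chair transition state, C2-C8 is less advanced than O9-C7, and at the boat transition state, C2-C8 is less advanced than O9-C7. For the breaking bond, O9-C7, across the two shapes, the share of its change in bond order that O9-C7 has made at the boat transition state, 71%, is larger than that at the chair transition state, 64%.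

We go on to the two products on the board. The calculation gives a reaction energy on the chair path of -19.5 kcal/mol in electronic energy between the reactant and the product, each at its lowest located minimum at ωB97M-V/def2-TZVP//B3LYP-D3(BJ)/def2-SVP in the gas phase. For the product with the opposite configuration at C8 we have a reaction energy on the boat path of -18.5 kcal/mol in electronic energy between the reactant and the product, each at its lowest located minimum at ωB97M-V/def2-TZVP//B3LYP-D3(BJ)/def2-SVP in the gas phase.

One more look at the two saddle points: the barrier in electronic energy above the reactant at its lowest located minimum at B3LYP-D3(BJ)/def2-SVP in the gas phase on the chair path, 25.0 kcal/mol, is lower than that on the boat path, 27.7 kcal/mol.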